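Student: Which bonds change in this step, and how high is its barrier?

Tutor: Let us take the step as drawn, `CC(=O)c1ccc([C@H:5]2[CH:1]=[CH:4][CH2:8][O:3][S@@:2]2=O)cc1>>CC(=O)c1ccc(/[CH:5]=[CH:1]\[CH:4]=[CH2:8])cc1.O=[S:2]=[O:3]`, and begin with what sits on the reacting atoms. C5 carries one hydrogen and an aryl ring, and that aryl ring has an acetyl group at the position para to C5. C5 is also bonded to two ring neighbours, S2 and C1. S2 carries an unlabelled oxygen through a double bond, and its other ring neighbour is O3. O3 leads on to C8, a methylene carbon, and C8 is bonded to C4. C4 and C1 each carry one hydrogen and share the only carbon-carbon double bond of the ring. Walk round it and you count six atoms: C5, C1, C4, C8, O3, S2, and then back to C5.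

Now look at the right-hand side, where there are two molecules. One is a diene, with C5, C1, C4 and C8 in a chain of four carbons and the acetyl-bearing aryl ring still on C5. The other is sulfur dioxide, made of S2, O3 and the unlabelled oxygen. In the diene, the aryl ring and C4 stand on the same side of the double bond between C5 and C1.

Comparing the two sides tells us what has to change. The C5-S2 bond breaks, and the C8-O3 bond breaks. C5-C1 rises to a double bond, and so does C4-C8. O3-S2 rises to a double bond as well, while C1-C4 drops to a single bond. All six changes belong to the same step, and at the saddle point the reacting atoms form a ring of six atoms, endo in shape.

No structure was relaxed in a solvent: each number there rests on single points at the gas-phase geometries and is set against the gas phase; energies are electronic, at B3LYP-D3(BJ)/def2-SVP, the barrier counted from the minimum at the reactant end of the path; 0.5 kcal/mol or less counts as about the same. The calculation finds a barrier of 22.3 kcal/mol in the gas phase. The conductor-like model raises the barrier by 0.2 kcal/mol in acetonitrile and raises it by 0.1 kcal/mol in toluene: both count as about the same as in the gas phase. SMD raises the barrier by 0.3 kcal/mol in acetonitrile and raises it by 0.2 kcal/mol in toluene: both count as about the same as in the gas phase. The conductor-like model and SMD lie within 0.5 kcal/mol of each other in the barrier, for each solvent. Charges are IAO charges. The labelled atoms are the six ring atoms as drawn, namely C5, C1, C4, the methylene carbon C8, O3 and S2; at them C5-S2 and C8-O3 break, C5-C1, C4-C8 and O3-S2 rise to double bonds, and C1-C4 drops to a single bond. At the transition state the labelled atoms bear about as much charge, signs aside, as at the reactant end of the path. Take 100 steps computed alike whose labelled atoms bear about as much charge, signs aside, at the transition state: acetonitrile in the conductor-like model lowers the barrier in 46 of them, leaves it about the same in 36 and raises it in 18; this step is among the 36 with about the same barrier; in SMD acetonitrile leaves this step's barrier about the same.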